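In the step `C[CH:2]=[N+:9]=[N-:8].C/[CH:1]=[N:5]/C>>C[C@@H:2]1[N:9]=[N:8][N:5](C)[C@@H:1]1C`, which bonds change, and what stands at the reacting atoms?

As drawn, from left to right, this step is a 1,3-dipolar cycloaddition of a diazo compound to an imine.

Two bonds have to be made: C2-C1 forms, and N8-N5 forms. None has to be broken outright: C2-N9 drops to a single bond, and C1-N5 drops to a single bond. On the left stand two molecules. Diazoethane, `C[CH:2]=[N+:9]=[N-:8]`, is a chain of C2, N9 and N8, with the formal positive charge on N9 and the formal negative charge on N8; C2 bears a methyl group and a hydrogen. The imine `C/[CH:1]=[N:5]/C` has a methyl group and a hydrogen on C1 and a methyl group on N5. On the right stands one molecule, `C[C@@H:2]1[N:9]=[N:8][N:5](C)[C@@H:1]1C`, a five-membered ring that runs C2, N9, N8, N5, C1, with no formal charges. Its double bond lies between N9 and N8, and C1 and C2 are stereocentres as drawn.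

Only the level of the energy changes: the geometries are those of B3LYP-D3(BJ)/def2-SVP; by reaction energy is meant the difference between the separate, relaxed molecules of the two sides; electronic energies in the gas phase are used throughout. This step's reaction energy is -27.0 kcal/mol at B3LYP-D3(BJ)/def2-SVP and -21.2 kcal/mol at B3LYP-D3(BJ)/def2-TZVP, a shift of +5.8 kcal/mol. Over 68 counted steps of this class, the median shift is +6.8 kcal/mol and eight of ten fall between +5.6 kcal/mol and +8.4 kcal/mol; this step, one of those counted, lies inside that span. With a further step of this class in hand, its reaction energy at B3LYP-D3(BJ)/def2-SVP plus 6.8 kcal/mol stands for the one at B3LYP-D3(BJ)/def2-TZVP, give or take 1.6 kcal/mol, as far as that span reaches from the median; the margin tells how well the one level can stand in for the other in this class, not how accurate either is. Applied to this step, the rule turns -27.0 kcal/mol into -20.2 kcal/mol (plus 6.8 kcal/mol); at B3LYP-D3(BJ)/def2-TZVP the calculation gives -21.2 kcal/mol; 1.0 kcal/mol apart, inside the margin. On the same geometries the more reliable ωB97M-V/def2-TZVP gives this step a reaction energy of -30.0 kcal/mol.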